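What happens to the bonds of this molecule when its aldehyde carbon changes partner, and how far is the barrier of such a step corrected?

Begin with the groups on the reacting atoms, in the reaction as drawn: `C[C:5](C)=[N:8][CH2:1][CH:9]=O>>C[C:5](C)([N:8]=[CH2:1])[CH:9]=O`. C5 carries two methyl groups and a double bond to N8, N8 has a single bond to the methylene carbon C1, and C1 holds the aldehyde carbon C9, which bears one hydrogen and a double bond to oxygen. What changes in this step is this: a carbon-carbon bond forms, a carbon-carbon bond breaks, a carbon-nitrogen single bond becomes a double bond and a carbon-nitrogen double bond becomes a single bond; the class of this step holds steps that start from one molecule, taken from two public data sets and computed anew, that share one pattern of such changes with it. Membership goes by the changing bonds and by which of them share an atom, not by what else the molecule bears; the largest member has 10 non-hydrogen atoms.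

The reactant is one open-chain imine whose nitrogen substituent ends in an aldehyde. C5 bears no hydrogen, and C1 bears two. C1-C9 breaks and C5-C9 forms, which places the aldehyde group on the imine carbon. C1-N8 rises to a double bond and C5-N8 drops to a single bond. At the saddle point the reacting atoms C1, N8, C5 and C9 form a ring of four atoms. The product is a new imine with a methylene end at C1, and C5 has become a quaternary carbon bearing the two methyl groups, N8 and C9.

Both barriers count from the minimum at the reactant end of the path, at B3LYP-D3(BJ)/def2-SVP, with geometries and harmonic frequencies of that level, as an ideal gas at 298.15 K and 1 atm; in this class one molecule passes through the saddle point. From electronic to Gibbs free energy a barrier adds three changes: zero-point energy, thermal enthalpy, and entropy times minus the temperature. This step's barrier is 68.0 kcal/mol in electronic energy and 67.4 kcal/mol in free energy: a correction of -0.6 kcal/mol. 139 of this class's steps give a median correction of -2.2 kcal/mol; their middle four fifths span -4.0 kcal/mol to -0.6 kcal/mol; the step told here lies at the upper end of that range. With only the electronic barrier of a further step in hand: take off 2.2 kcal/mol, keep 1.8 kcal/mol as margin; at least four of five counted steps lay inside. The rule's answer for this step is 65.8 kcal/mol, the calculated barrier 67.4 kcal/mol; they part by 1.6 kcal/mol: inside the margin.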